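On seeing `[H]/N=C(/N)[NH:9][NH:2][CH2:4][OH:3]`, the forecaster thought of a loss of water in a single motion. The hydroxyl oxygen O3 sits on C4, and H9 sits on N9, with N2 between the two. As drawn, C4-O3 breaks, N9-H9 breaks and O3-H9 forms, giving `[H]/N=C(N)\[N:9]=[NH+:2]/[CH2-:4]` and `[OH2:3]`. The reacting atoms N9, N2, C4, O3 and H9 make up a ring of five atoms at the transition state.

How high would the climb be? The forecaster reasoned that the product carries a formal negative charge on C4 and a formal positive charge on N2. It reasoned that making such a charge-separated species and free water without any surrounding medium should cost much energy. The barrier was expected to stay close to that cost.

Where would the saddle point lie? The forecaster argued that a transition state leading to so costly a product should look like that product. It therefore expected a late saddle point.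

What would the breaking bonds look like there? The forecaster pictured the carbon-oxygen bond as strongly stretched at the saddle point. It thought that the proton transfer would trail the heavy-atom cleavage, so that N9-H9 would be stretched but still partly intact.

Now the calculated geometry, starting with the leaving group. The optimised structures have a C4-O3 distance of 1.42 Å at the reactant end of the path and a C4-O3 distance of 1.98 Å at the transition state. On that distance, the forecast of 2.05 Å for C4-O3 is 0.07 Å longer than the calculated value and counts as a hit.

The next question is the hydrogen that moves. In the calculation there is an N9-H9 distance of 1.02 Å at the reactant end of the path, and the saddle point shows an N9-H9 distance of 1.47 Å at the transition state. The forecast of 1.35 Å for N9-H9 is 0.12 Å shorter than the calculated value and counts as a hit. On the oxygen side of H9 the saddle point has an O3-H9 distance of 1.12 Å, set against an O3-H9 distance of 0.98 Å at the product end of the path.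

How far have the bonds come in terms of bond order? One convention is needed for this: the charges are IAO charges and the bond orders are of Wiberg's kind, in the IAO basis, at B3LYP-D3(BJ)/def2-SVP. By that count, O3-H9 stands at 71% of its change in bond order at the transition state, and N9-H9 stands at 71% of its change in bond order. For the leaving group, C4-O3 stands at 60% of its change in bond order. By this measure the proton transfer is ahead of the carbon-oxygen cleavage, so the guess that it would trail does not hold. Over the set, the three forming and breaking bonds have made 68% of their change in bond order on average. The bond C4-N2, drawn single on both sides, has a bond order of 1.48 for C4-N2. As to the place of the saddle point on the path, the blind forecast that the transition state would be late holds: the saddle point is late.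

What remains is the energy. For the convention, what follows is electronic energy at ωB97M-V/def2-TZVP on geometries from B3LYP-D3(BJ)/def2-SVP in the gas phase wherever nothing else is named, with each barrier counted from the minimum at the reactant end of the path. Between the two ends the calculation gives a reaction energy of 31.6 kcal/mol in electronic energy between the minima at the two ends of the path at ωB97M-V/def2-TZVP//B3LYP-D3(BJ)/def2-SVP in the gas phase. The climb to the saddle point comes out as a 52.6 kcal/mol barrier in electronic energy above the minimum at the reactant end of the path at ωB97M-V/def2-TZVP//B3LYP-D3(BJ)/def2-SVP in the gas phase. Regarding this height, the blind forecast of 52.0 kcal/mol for the barrier in electronic energy above the minimum at the reactant end of the path at ωB97M-V/def2-TZVP//B3LYP-D3(BJ)/def2-SVP in the gas phase lies 0.6 kcal/mol under the calculated value and counts as a hit. At this level and between these minima, though, the barrier lies further above the reaction energy than the forecaster expected.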